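The first thought on seeing the two structures would go to the boron atom and its empty p orbital. The step as drawn is `C[B:9](C)[C@H:7]1[CH:8]=[CH:2][C:1](C(F)(F)F)=[CH:5]1>>C[B:9](C)[C@@H:8]1[CH:7]=[CH:5][C:1](C(F)(F)F)=[CH:2]1`. The step drawn here, read from left to right, is a [1,5]-sigmatropic shift of a boryl group around a cyclopentadiene ring. The two sides of this step are mirror images of one molecule, which a drawing without stereo marks does not show: the step is degenerate.

The drawing alone shows a good deal. The ring has five carbon atoms, and two methyl groups stand on B9. The trifluoromethyl group stands on C1 at both ends of the step. On the left, B9 is bonded to the saturated ring carbon C7, and the ring double bonds are C8-C2 and C1-C5. On the right, B9 is bonded to C8, and the double bonds are C7-C5 and C2-C1. So B9-C7 breaks and B9-C8 forms, while C8-C2 and C1-C5 drop to single bonds and C7-C5 and C2-C1 rise to double bonds.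

The forecaster reasoned that boron could bridge C7 and C8 at once and accept electron density from the diene. It pictured a single bridged transition state. The forecaster argued that the trifluoromethyl group would have the same surroundings at both ends of the shift, so the step should be close to thermoneutral. The forecaster expected an almost symmetric transition state from this, with a central position on the path. The breaking bond and the forming bond should have almost the same length. Each should be stretched past a normal boron-carbon single bond and stop short of full cleavage. The forecaster judged that the trifluoromethyl group would weaken the donor ability of the diene. The bridged structure should then gain a little less stabilisation from it. The barrier should stand modestly above that of a bare boryl shift on cyclopentadiene.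

The calculation locates a transition state with a single imaginary frequency of 279i cm-1. The breaking bond starts from B9-C7 at 1.62 Å at the reactant end of the path, and the optimised saddle structure has B9-C7 at 1.80 Å at the transition state. The forecast of 1.92 Å for B9-C7 is 0.12 Å longer than the calculated value and counts as a hit. The bond on the other side of boron ends with B9-C8 at 1.63 Å at the product end of the path, and its counterpart value in the middle of the path is B9-C8 at 1.80 Å at the transition state. For this forming bond, the forecast of 1.92 Å for B9-C8 is 0.12 Å longer than the calculated value and counts as a hit.

Lengths give one view of the structure and bond orders give another. Here the bond orders are of Wiberg's kind, in the IAO basis and the charges are IAO charges, at B3LYP-D3(BJ)/def2-SVP. The two bonds to boron show B9-C8 with a bond order of 0.51 at the transition state and B9-C7 with a bond order of 0.51. Around the ring, the same structure has C7-C5 with a bond order of 1.31 and C8-C2 with a bond order of 1.31. The pair of bonds at C1 shows C2-C1 with a bond order of 1.41 and C1-C5 with a bond order of 1.40.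

How far have the two bonds to boron come? B9-C8 has covered 53% of the way to its product bond order, and B9-C7 has covered 47% of the way to its product bond order. The two forming and breaking bonds have made 50% of their change in bond order on average. The computed structure also has a synchronicity of 0.94 at the transition state. As for the motion across the barrier, B9-C8 makes up 50% of the stretching of the two forming and breaking bonds in the imaginary mode, and B9-C7 makes up 50% of the stretching of the two forming and breaking bonds in the imaginary mode. On the position of the structure along the path, the blind forecast that the transition state would be central holds: the transition state is central.

The charges can be read in pairs, atom by atom. Boron carries 0.35 e on B9 at the reactant end of the path and 0.30 e on B9 at the transition state. The ring carbon C7 carries -0.23 e on C7 at the reactant end of the path and -0.19 e on C7 at the transition state. The ring carbon C8 carries -0.14 e on C8 at the reactant end of the path and -0.19 e on C8 at the transition state.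

Energies remain. For these, the level is ωB97M-V/def2-TZVP//B3LYP-D3(BJ)/def2-SVP in the gas phase and the energies are given in electronic energy, unless something else is named; a barrier is counted from the minimum at the reactant end of the path. The two ends of the step are separated by a 0.0 kcal/mol reaction energy in electronic energy between the minima at the two ends of the path at ωB97M-V/def2-TZVP//B3LYP-D3(BJ)/def2-SVP in the gas phase. A continuum medium is the next question. Going from the gas phase to the SMD (solvation model based on density) continuum model of acetonitrile at B3LYP-D3(BJ)/def2-SVP, in electronic energy, moves the barrier, counted from the reactant at its lowest located minimum, by 0.1 kcal/mol, which counts as about the same. Going from the gas phase to the SMD (solvation model based on density) continuum model of toluene at B3LYP-D3(BJ)/def2-SVP, in electronic energy, moves the barrier, counted from the reactant at its lowest located minimum, by 0.0 kcal/mol, which counts as about the same.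

How high is the barrier itself? The barrier in electronic energy above the minimum at the reactant end of the path in the gas phase, always with the saddle point and the minima on both sides as optimised at B3LYP-D3(BJ)/def2-SVP, comes to 3.9 kcal/mol at B3LYP-D3(BJ)/def2-SVP, 4.6 kcal/mol at ωB97X-D/6-311+G(d,p), 3.4 kcal/mol at ωB97X-D/def2-SVP, 4.4 kcal/mol at ωB97X-D/def2-TZVP and 3.7 kcal/mol at ωB97M-V/def2-TZVP. The blind forecast of 12.0 kcal/mol for the barrier in electronic energy above the minimum at the reactant end of the path at ωB97M-V/def2-TZVP//B3LYP-D3(BJ)/def2-SVP in the gas phase lies 8.3 kcal/mol over the calculated value.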